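Which bonds have to be made and broken in `COC[C:3]1=[CH:6][CH2:2][N:1]=[N:9][C@@H:4]1c1ccccc1>>COC/[C:3]([CH:6]=[CH2:2])=[CH:4]/c1ccccc1.[N:1]#[N:9]`, and how high is the barrier of this step? As drawn, from left to right, this step is a retro-Diels-Alder loss of dinitrogen from a 3,6-dihydropyridazine to a diene. C2-N1 and C4-N9 have to break, and these are the two bonds that tie the nitrogen pair into the ring. Between atoms that start out unconnected, nothing new forms: every other change is a change of bond order between neighbours. C2-C6 rises to a double bond, C3-C4 rises to a double bond, N9-N1 rises to a triple bond, and C6-C3 drops to a single bond. The reactant is a single six-membered ring of C3, C6, C2, N1, N9 and C4, with one carbon-carbon double bond between C3 and C6 and one nitrogen-nitrogen double bond between N1 and N9. N1 is bonded to C2, and N9 is bonded to C4. C2 is a methylene carbon with two hydrogens, and C6 bears one hydrogen. C3 bears the methoxymethyl chain and carries no hydrogen. C4 is the one stereocentre of the ring and bears a hydrogen and the phenyl group. Of the two carbons that lose nitrogen, C4 therefore carries the phenyl group, while C2 carries hydrogens alone. The ether oxygen of the chain stands outside the ring, and its bonds are the same on both sides of the reaction. Two molecules result: dinitrogen from N1 and N9, and an open-chain diene. In the diene, C2 is a terminal methylene end of the new C2-C6 double bond. C4, the former stereocentre, bears its hydrogen and the phenyl group, with the phenyl group trans across the new C3-C4 double bond to the methoxymethyl chain on C3. The geometries come from B3LYP-D3(BJ)/def2-SVP; the barriers, electronic energies in the gas phase, count from the reactant at its lowest located minimum. At B3LYP-D3(BJ)/def2-SVP this step's barrier is 9.2 kcal/mol, at ωB97M-V/def2-TZVP 13.3 kcal/mol: a move by +4.1 kcal/mol. The class's own record, 326 steps computed alike: a median move of +3.3 kcal/mol, eight of ten from +2.5 kcal/mol to +4.4 kcal/mol: this step lies inside that span. The barrier at B3LYP-D3(BJ)/def2-SVP with the class's median added came within 1.1 kcal/mol of the barrier at ωB97M-V/def2-TZVP in eight of ten or more of these steps: allow for as much on a next step of the class. Held against this step: the sum, 12.5 kcal/mol, lies 0.8 kcal/mol from the barrier at ωB97M-V/def2-TZVP, 13.3 kcal/mol: inside the allowance.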